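When the four-membered ring ketone below opens, what barriers do the E-alkene path and the Z-alkene path show, and what sets their transition states apart?

Both paths begin from one ring and break one and the same bond; what differs is the geometry of the alkene in the product. The E-alkene path is drawn as `COC(OC)[C@@H:7]1[C:4](=O)[C:1](C)=[C:8]1C>>COC(OC)/[CH:7]=[C:8](\C)[C:1](C)=[C:4]=O`. The Z-alkene path is drawn as `COC(OC)[C@H:7]1[C:4](=O)[C:1](C)=[C:8]1C>>COC(OC)/[CH:7]=[C:8](/C)[C:1](C)=[C:4]=O`, with the other alkene geometry in the product. The two drawings of the reactant are mirror images, with opposite configurations at C7, but either enantiomer can take either path.

Read the ring first. C7 carries a hydrogen and the dimethoxymethyl group, C4 is the carbonyl carbon, and C1 and C8 each carry a methyl group and share the ring double bond. The same labels serve on both paths. Progress on these paths is read from the bonds of this ring, and the bond orders are of Wiberg's kind, in the IAO basis, at B3LYP-D3(BJ)/def2-SVP.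

One bond breaks, C4-C7, and none forms; the ring is open. C4-C1 rises to a double bond, and this pair of carbons becomes the ketene end of the product. C8-C7 rises to a double bond, and this is the alkene that gives each path its name. C1-C8 drops to a single bond between the alkene and the ketene end. In the product of either path, C7 keeps the dimethoxymethyl group and its hydrogen, C8 and C1 each keep a methyl group, and C4 is the central carbon of the ketene unit, bonded to its oxygen. These drawn changes stand on both paths alike.

That leaves four questions open. How far has C4-C7 stretched when each path reaches its transition state? How high is each barrier? Where along its path does each transition state lie? How do the two reaction energies stand beside each other?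

Take the bond that breaks. On the E-alkene path the optimised structure at the top has C4-C7 at 2.14 Å at the E-alkene transition state. Turning to the Z-alkene path, the calculation has C4-C7 at 2.18 Å at the Z-alkene transition state.

Now the energies. What follows is electronic energy at ωB97M-V/def2-TZVP on geometries from B3LYP-D3(BJ)/def2-SVP in the gas phase wherever nothing else is named, with each barrier counted from the reactant at its lowest located minimum. For the height of the two barriers, going from the Z-alkene path to the E-alkene path lowers the barrier in electronic energy above the reactant at its lowest located minimum at ωB97M-V/def2-TZVP//B3LYP-D3(BJ)/def2-SVP in the gas phase by 2.5 kcal/mol, from 32.4 kcal/mol to 29.9 kcal/mol. On these barriers, the E-alkene path is favoured over the Z-alkene path, of the paths computed.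

What sets the two transition states apart? Begin again at the breaking bond, where C4-C7 at the E-alkene transition state, 2.14 Å, is shorter than that bond at the Z-alkene transition state, 2.18 Å. Next comes the place of each saddle point along its path: the E-alkene transition state is central, and the Z-alkene transition state is late.

Do the two paths part at the products as well? The reaction energy in electronic energy between the reactant and the product, each at its lowest located minimum at ωB97M-V/def2-TZVP//B3LYP-D3(BJ)/def2-SVP in the gas phase on the Z-alkene path, 7.9 kcal/mol, and that on the E-alkene path, 7.6 kcal/mol, are about the same.

The barriers can also be read from the method that supplied the geometries, and there the barrier in electronic energy above the reactant at its lowest located minimum at B3LYP-D3(BJ)/def2-SVP in the gas phase on the E-alkene path, 27.7 kcal/mol, is lower than that on the Z-alkene path, 30.1 kcal/mol.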